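How far have the new bonds come when this reaction reaches its saddle point? The step as drawn is `CC(C)[C:9]#[N+:8][CH2-:4].Fc1cc(F)cc([C:3]#[N:2])c1>>CC(C)[C:9]1=[N:8][CH2:4][N:2]=[C:3]1c1cc(F)cc(F)c1`. The step drawn here, read from left to right, is a 1,3-dipolar cycloaddition of a nitrile ylide to a cyano group. Partner A is `[CH2-:4][N+:8]#[C:9]C(C)C`, which bears C4, N8 and C9, and partner B is `[N:2]#[C:3]c1cc(F)cc(F)c1`, which bears N2 and C3.

The product contains a ring of five atoms. That ring holds C9, C3, N2, C4 and N8. Two bonds form, C9-C3 and C4-N2, and none breaks. C3-N2 and C9-N8 are each drawn triple on the left and double on the right. An isopropyl group stands on C9, C3 carries a phenyl ring with fluorine at both meta positions, and C4 is a methylene end with hydrogens alone. What is open is the shape of the saddle point, the direction in which charge moves, the cost of bending each partner, and the height of the climb.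

How long are the two forming bonds at the saddle point? The optimised structure has C9-C3 at 2.23 Å and C4-N2 at 2.43 Å at the transition state. Next on the path comes C9-C3 measuring 1.51 Å at the product end of the path, with C4-N2 measuring 1.44 Å. This structure has a single imaginary frequency of 281i cm-1.

How much bonding do those distances represent? The charges are IAO charges and the bond orders are of Wiberg's kind, in the IAO basis, at B3LYP-D3(BJ)/def2-SVP. The two forming bonds show C9-C3 with a bond order of 0.27 at the transition state and C4-N2 with a bond order of 0.21. The bonds already present in the partners show C3-N2 with a bond order of 2.57 and C4-N8 with a bond order of 1.52. The two forming bonds have made 23% of their change in bond order on average, and the saddle point is early. The path runs in one stage, with a synchronicity of 0.87 at the transition state.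

Which partner gives electrons as these bonds grow? Partner A has given up 0.22 e of charge at the transition state, and partner B has taken up 0.22 e of charge at the transition state. What happens at the two ends of the C4-N2 link? C4 has a charge of -0.28 e on C4 at the reactant end of the path, and then a charge of -0.17 e on C4 at the transition state. N2 has a charge of -0.24 e on N2 at the reactant end of the path, and then a charge of -0.30 e on N2 at the transition state.

The remaining questions concern energies. The level is ωB97M-V/def2-TZVP//B3LYP-D3(BJ)/def2-SVP in the gas phase, the energies are given in electronic energy and a barrier is counted from the separated molecules, unless something else is named. Which pairing of frontier orbitals has the narrower gap? The gap from the HOMO of partner A to the LUMO of partner B at B3LYP-D3(BJ)/def2-SVP, 3.2 eV, is smaller than the gap from the HOMO of partner B to the LUMO of partner A at B3LYP-D3(BJ)/def2-SVP, 7.6 eV.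

What does it cost to bend each partner into its transition-state shape? The electronic distortion energy of partner B at B3LYP-D3(BJ)/def2-SVP in the gas phase, 8.4 kcal/mol, is smaller than that of partner A, 11.6 kcal/mol. Against that cost stands an electronic interaction energy of -17.5 kcal/mol between the two distorted partners at the transition state at B3LYP-D3(BJ)/def2-SVP in the gas phase.

How high is the climb to the saddle point? It comes out in the calculation as a 4.9 kcal/mol barrier in electronic energy above the separated molecules at ωB97M-V/def2-TZVP//B3LYP-D3(BJ)/def2-SVP in the gas phase. And where does the step end? The calculation places its end at a -67.0 kcal/mol reaction energy in electronic energy between the separate, relaxed molecules of the two sides at ωB97M-V/def2-TZVP//B3LYP-D3(BJ)/def2-SVP in the gas phase.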